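Let us start with the two molecules on the board: `C=[C:6]=[O:8].O=[C:5]=[CH:9]Cl>>C=[C:6]1[O:8][C:5](=O)[C@H:9]1Cl`. One molecule has C6 double-bonded to a methylene carbon and to O8. The other has C5 double-bonded to its own oxygen and to C9, and C9 bears a chlorine and a hydrogen. The product holds a four-membered ring with an exocyclic methylene and a carbonyl group. C9-C6 forms and C5-O8 forms. C9-C5 drops to a single bond and C6-O8 drops to a single bond. The step drawn here, read from left to right, is a [2+2] cycloaddition of two ketenes to a 4-alkylidene beta-lactone (the diketene type).

What would we expect from these structures alone? The forecaster pictured C9 attacking C6 with O8 swinging toward C5. It reasoned that this approach would escape a forbidden crossing and that both molecules would still have to bend and separate charge. The forecaster expected the chlorine to make C9 less nucleophilic and C5 easier to attack. It judged that the barrier would sit near that of the parent dimerization. The forecaster reasoned that a new carbon-oxygen sigma bond and a new carbon-carbon sigma bond should outweigh the price of the new four-membered ring. It expected the step to be clearly downhill, with the chlorine changing little.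

Now we need a convention for our numbers: unless something else is named, an energy here is an electronic energy at ωB97M-V/def2-TZVP on geometries from B3LYP-D3(BJ)/def2-SVP in the gas phase, and a barrier is counted from the separated molecules. For the saddle point of this step, the calculation gives a barrier in electronic energy above the separated molecules at ωB97M-V/def2-TZVP//B3LYP-D3(BJ)/def2-SVP in the gas phase that comes to 19.5 kcal/mol. The blind forecast of 30.0 kcal/mol for the barrier in electronic energy above the separated molecules at ωB97M-V/def2-TZVP//B3LYP-D3(BJ)/def2-SVP in the gas phase came out 10.5 kcal/mol too high.

Where do we begin the count? Taking the other starting point, we write down a barrier in electronic energy above the complex of the two partners at ωB97M-V/def2-TZVP//B3LYP-D3(BJ)/def2-SVP in the gas phase that comes to 22.1 kcal/mol. Setting the two zeros side by side once more, counted from the complex of the two partners the barrier in electronic energy at B3LYP-D3(BJ)/def2-SVP in the gas phase is 4.2 kcal/mol higher than counted from the separated molecules. Keep basis-set superposition in mind: with a double-zeta basis, partners that sit close use each other's basis functions, so the complex and the saddle point both come out a few kcal/mol too low relative to the separated molecules.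

Now we keep the geometries and change the method. With the saddle point and the minima on both sides kept as optimised at B3LYP-D3(BJ)/def2-SVP, the barrier in electronic energy above the separated molecules in the gas phase comes to 17.5 kcal/mol at B3LYP-D3(BJ)/def2-SVP, 15.8 kcal/mol at PBE0-D3(BJ)/def2-TZVP, 20.6 kcal/mol at ωB97X-D/6-311+G(d,p), 20.5 kcal/mol at ωB97X-D/def2-SVP and 19.5 kcal/mol at ωB97M-V/def2-TZVP. Taking the shifts in turn, set against B3LYP-D3(BJ)/def2-SVP, PBE0-D3(BJ)/def2-TZVP//B3LYP-D3(BJ)/def2-SVP lowers the barrier, counted from the separated molecules, by 1.6 kcal/mol, both in electronic energy in the gas phase. Next on the board, set against B3LYP-D3(BJ)/def2-SVP, ωB97X-D/def2-SVP//B3LYP-D3(BJ)/def2-SVP raises the barrier, counted from the separated molecules, by 3.0 kcal/mol, both in electronic energy in the gas phase. Then, set against B3LYP-D3(BJ)/def2-SVP, ωB97X-D/6-311+G(d,p)//B3LYP-D3(BJ)/def2-SVP raises the barrier, counted from the separated molecules, by 3.2 kcal/mol, both in electronic energy in the gas phase.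

We add the continuum media at the end. Going from the gas phase to a conductor-like polarizable continuum model of toluene at B3LYP-D3(BJ)/def2-SVP, in electronic energy, lowers the barrier, counted from the separated molecules, by 1.2 kcal/mol, while going from the gas phase to the SMD (solvation model based on density) continuum model of toluene at B3LYP-D3(BJ)/def2-SVP, in electronic energy, lowers the barrier, counted from the separated molecules, by 1.5 kcal/mol. Beside these we write that going from the gas phase to a conductor-like polarizable continuum model of acetonitrile at B3LYP-D3(BJ)/def2-SVP, in electronic energy, lowers the barrier, counted from the separated molecules, by 2.2 kcal/mol, while going from the gas phase to the SMD (solvation model based on density) continuum model of acetonitrile at B3LYP-D3(BJ)/def2-SVP, in electronic energy, lowers the barrier, counted from the separated molecules, by 2.9 kcal/mol.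

Where does the step lead? The step shows a -26.5 kcal/mol reaction energy in electronic energy between the minima at the two ends of the path at B3LYP-D3(BJ)/def2-SVP in the gas phase. We also write down a -28.1 kcal/mol reaction energy in electronic energy between the minima at the two ends of the path at ωB97M-V/def2-TZVP//B3LYP-D3(BJ)/def2-SVP in the gas phase. The board also carries a -30.6 kcal/mol reaction energy in electronic energy between the separate, relaxed molecules of the two sides at ωB97M-V/def2-TZVP//B3LYP-D3(BJ)/def2-SVP in the gas phase. As for the energy of the step as a whole, the blind forecast of -21.0 kcal/mol for the reaction energy in electronic energy between the separate, relaxed molecules of the two sides at ωB97M-V/def2-TZVP//B3LYP-D3(BJ)/def2-SVP in the gas phase came out 9.6 kcal/mol too high.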